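The bonds to make and break in `CC(C)[CH2:1][C:9]1([Se@:5](C)=[O:4])CCC1>>CC(C)[CH:1]=[C:9]1CCC1.C[Se:5][OH:4]` are these: H1-O4 forms, while H1-C1 and C9-Se5 break. As drawn, from left to right, this step is a selenoxide syn elimination. The reactant, `CC(C)[CH2:1][C:9]1([Se@:5](C)=[O:4])CCC1`, is built on a four-membered carbon ring. Its ring carbon C9 carries two substituents outside the ring: Se5 and C1. Se5 is a selenium atom drawn with a defined configuration, and it bears a methyl group and a double bond to O4. C1 is a methylene carbon that bears H1, a second hydrogen and an isopropyl group. In the reactant, the chain from H1 to O4 runs through C1, C9 and Se5. Two products form. In the hydrocarbon `CC(C)[CH:1]=[C:9]1CCC1`, C1-C9 rises to a double bond, and C1 now bears one hydrogen and the isopropyl group. In `C[Se:5][OH:4]`, Se5 bears the methyl group and a single bond to O4, and O4 bears the former H1. Counted from the reactant at its lowest located minimum: electronic energies, gas phase, geometries from B3LYP-D3(BJ)/def2-SVP throughout. From B3LYP-D3(BJ)/def2-SVP to ωB97M-V/def2-TZVP this step's barrier goes from 19.8 kcal/mol to 28.0 kcal/mol: by +8.2 kcal/mol. Among the 151 steps of its class computed alike the median move is +7.8 kcal/mol; between +6.2 kcal/mol and +9.4 kcal/mol lie eight of ten: this step lies inside that span. The ωB97M-V/def2-TZVP barrier of a next step computed alike is estimated from its B3LYP-D3(BJ)/def2-SVP barrier by adding the class's median, and 1.6 kcal/mol is the allowance: eight of ten or more of the counted steps lay inside. By themselves this step's two barriers differ by 8.2 kcal/mol; the sum with the median is 27.6 kcal/mol, 0.4 kcal/mol the distance left: within the allowance. This step belongs to the 151 steps counted.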